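`C[CH:1]1[CH:3]=[CH:8][NH:2][CH2:4]1`

Five atoms carry every change in this step: C1, C3, C8, N2 and C4, and at the saddle point they form a ring of five reacting atoms. The starting structure `C[CH:1]1[CH:3]=[CH:8][NH:2][CH2:4]1` holds a methyl group on C1, a double bond between C3 and C8, and a methylene carbon, C4, joined to both N2 and C1. The drawn product `C[CH-:1]/[CH:3]=[CH:8]\[NH+:2]=[CH2:4]` is an open chain with a formal negative charge on C1 and a formal positive charge on N2. What has to happen between the two drawings? C1-C4 breaks. C4-N2 rises to a double bond. The whole step is `C[CH:1]1[CH:3]=[CH:8][NH:2][CH2:4]1>>C[CH-:1]/[CH:3]=[CH:8]\[NH+:2]=[CH2:4]`.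

What must be settled before any height is quoted? The convention, and here what follows is electronic energy at B3LYP-D3(BJ)/def2-SVP in the gas phase wherever nothing else is named, with each barrier counted from the minimum at the reactant end of the path. The saddle point and the minima on both sides were optimised at B3LYP-D3(BJ)/def2-SVP, and each further level is a single point on those geometries.

How high is the climb at the geometry's own level? The calculation gives a 46.6 kcal/mol barrier in electronic energy above the minimum at the reactant end of the path at B3LYP-D3(BJ)/def2-SVP in the gas phase. And where does the open chain lie? The same treatment gives a 33.2 kcal/mol reaction energy in electronic energy between the minima at the two ends of the path at B3LYP-D3(BJ)/def2-SVP in the gas phase.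

A sceptic now asks how firmly these two values stand once the level is changed. Take the nearest relative by name to begin with. The calculation gives a 46.4 kcal/mol barrier in electronic energy above the minimum at the reactant end of the path at B3LYP/def2-SVP//B3LYP-D3(BJ)/def2-SVP in the gas phase. Set against the starting value, going from B3LYP-D3(BJ)/def2-SVP to B3LYP/def2-SVP//B3LYP-D3(BJ)/def2-SVP, in electronic energy in the gas phase, moves the barrier, counted from the minimum at the reactant end of the path, by 0.2 kcal/mol, which counts as about the same. For the open chain the calculation gives a 32.1 kcal/mol reaction energy in electronic energy between the minima at the two ends of the path at B3LYP/def2-SVP//B3LYP-D3(BJ)/def2-SVP in the gas phase.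

What does the next name on the list return? The calculation gives a 52.1 kcal/mol barrier in electronic energy above the minimum at the reactant end of the path at M06-2X/def2-TZVP//B3LYP-D3(BJ)/def2-SVP in the gas phase. By the calculation, going from B3LYP-D3(BJ)/def2-SVP to M06-2X/def2-TZVP//B3LYP-D3(BJ)/def2-SVP, in electronic energy in the gas phase, raises the barrier, counted from the minimum at the reactant end of the path, by 5.5 kcal/mol. The product end comes with a 39.3 kcal/mol reaction energy in electronic energy between the minima at the two ends of the path at M06-2X/def2-TZVP//B3LYP-D3(BJ)/def2-SVP in the gas phase.

One level remains to be asked. The calculation gives a 54.1 kcal/mol barrier in electronic energy above the minimum at the reactant end of the path at ωB97M-V/def2-TZVP//B3LYP-D3(BJ)/def2-SVP in the gas phase. For the open chain it gives a 42.9 kcal/mol reaction energy in electronic energy between the minima at the two ends of the path at ωB97M-V/def2-TZVP//B3LYP-D3(BJ)/def2-SVP in the gas phase. As for the distance from the starting value, going from B3LYP-D3(BJ)/def2-SVP to ωB97M-V/def2-TZVP//B3LYP-D3(BJ)/def2-SVP, in electronic energy in the gas phase, raises the barrier, counted from the minimum at the reactant end of the path, by 7.5 kcal/mol.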